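How high is the barrier for `c1ccc([C:11](=[CH2:10])/[CH:8]=[CH:1]\[CH:3]=[CH:2]/[CH3:6])nc1>>c1ccc(/[C:11]([CH3:10])=[CH:8]/[CH:1]=[CH:3]\[CH:2]=[CH2:6])nc1`, and what does its transition state look like?

The forecaster thought of a hydrogen travelling the length of a conjugated chain in a single move, with the double bonds walking along behind it. Let us lay that thought beside the drawing, one atom at a time. H6 sits on the methyl carbon C6 at one end of the chain, and the methylene carbon C10 stands at the other end. C10 is joined to C11, which carries the pyridyl group, and from C11 the chain runs through C8, C1, C3 and C2 to C6. Reading across the arrow, H6-C6 breaks and H6-C10 forms. C6-C2, C3-C1 and C8-C11 each rise to a double bond, while C2-C3, C1-C8 and C11-C10 each drop to a single bond.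

The step drawn here, read from left to right, is a [1,7]-sigmatropic hydrogen shift.

Now go back to the reasoning, which started from these structures alone. The forecaster pictured the chain coiling into a helix that would bring C6 and C10 close. The forecaster reasoned that no bond polarity would drive the step. It reasoned that H6 would cross as a neutral bridge between two carbons. Such a bridge should leave the hydrogen roughly midway at the transition state, with both partial bonds stretched to a similar length. The forecaster expected the bond to C6 to be marginally shorter than the bond to C10.

Next came the question of the balance between the two sides. The forecaster weighed a product with a trisubstituted alkene bearing the ring against a reactant with a terminal methylene and a methyl group. The forecaster judged the two sides to be close in energy, with the product perhaps slightly downhill, and it concluded that the transition state would be central. The forecaster assumed that the pyridyl group would stay conjugated with the chain at both ends of the step. It expected this group to stabilise the delocalised transition state somewhat. The forecaster argued that the helical distortion would be the main cost of the barrier, with no charge build-up to pay for. It expected the pyridyl stabilisation to keep the barrier at the lower end of the range for such a distortion.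

With that reasoning in hand, we can turn to the calculation, beginning with geometry. Take the bond that H6 leaves. On the reactant side the calculation has an H6-C6 distance of 1.10 Å at the reactant end of the path, and the transition state shows an H6-C6 distance of 1.36 Å at the transition state. The forecast of 1.42 Å for H6-C6 was 0.06 Å too long, which counts as a hit.

Now take the bond that H6 is making. The product has an H6-C10 distance of 1.11 Å at the product end of the path, and the transition state shows an H6-C10 distance of 1.36 Å at the transition state. The forecast of 1.48 Å for H6-C10 was 0.12 Å too long. Put the two side by side. H6-C10 at the transition state, 1.36 Å, and H6-C6, 1.36 Å, are about the same.

Lengths are one measure, and electron sharing is another. Bond orders are Wiberg bond orders in the IAO basis and charges are IAO charges, at B3LYP-D3(BJ)/def2-SVP. Begin with the three atoms at the heart of the shift. H6 carries a charge of 0.14 e on H6 at the reactant end of the path and a charge of 0.16 e on H6 at the transition state. C6 carries a charge of -0.39 e on C6 at the reactant end of the path and a charge of -0.33 e on C6 at the transition state. C10 carries a charge of -0.26 e on C10 at the reactant end of the path and a charge of -0.32 e on C10 at the transition state.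

Then walk along the chain. Three of its bonds show a bond order of 1.35 for C6-C2, a bond order of 1.38 for C3-C1 and a bond order of 1.36 for C8-C11. The other three show a bond order of 1.47 for C2-C3, a bond order of 1.46 for C1-C8 and a bond order of 1.33 for C11-C10.

Finally come the two bonds to H6, which show a bond order of 0.45 for H6-C10 and a bond order of 0.46 for H6-C6. H6-C10 has covered 48% of the way to its product bond order, and H6-C6 has covered 51% of the way to its product bond order. The two forming and breaking bonds have made 50% of their change in bond order on average. At the transition state, H6-C6 and H6-C10 are about equally far along, with a synchronicity of 0.97 at the transition state. The blind forecast that the transition state would be central holds: this is a central transition state.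

That leaves the height, which was your first question. The path runs in one stage. What follows is electronic energy at ωB97X-D/def2-SVP on geometries from B3LYP-D3(BJ)/def2-SVP in the gas phase wherever nothing else is named, with each barrier counted from the reactant at its lowest located minimum. Between the two sides of the arrow lies a reaction energy in electronic energy between the separate, relaxed molecules of the two sides at ωB97X-D/def2-SVP//B3LYP-D3(BJ)/def2-SVP in the gas phase that comes to -5.0 kcal/mol. The climb to the transition state comes out as a barrier of 20.2 kcal/mol in electronic energy above the reactant at its lowest located minimum at ωB97X-D/def2-SVP//B3LYP-D3(BJ)/def2-SVP in the gas phase. The blind forecast of 24.0 kcal/mol for the barrier in electronic energy above the reactant at its lowest located minimum at ωB97X-D/def2-SVP//B3LYP-D3(BJ)/def2-SVP in the gas phase was 3.8 kcal/mol too high.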